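`C[C@@H]1[C@@H](CO)[C@H:1]2[CH:7]=[CH:5][C@@H:3]1[N:9]=[N:6]2>>C[C@@H]1[C@@H](CO)[CH:1]=[CH:7][CH:5]=[CH:3]1.[N:9]#[N:6]`

`C[C@@H]1[C@@H](C=O)[C@H:1]2[CH:7]=[CH:5][C@@H:3]1[N:9]=[N:6]2>>C[C@@H]1[C@@H](C=O)[CH:1]=[CH:7][CH:5]=[CH:3]1.[N:9]#[N:6]`

The two reactions shown share their class: either one, taken from left to right as drawn, is a retro-Diels-Alder loss of dinitrogen from the bridged adduct of an azine and an alkene or allene.

Same in both: the skeleton. Each left-hand side is one bicyclic molecule, built on a six-carbon ring. Going round that ring from C1: C7, C5, C3, then a carbon with a methyl group, then a carbon with the varied group, and back to C1. C7-C5 is the double bond of this ring. A two-nitrogen bridge spans it, N6 on C1 and N9 on C3, with N9-N6 drawn double. Each right-hand side is two molecules: a six-membered carbon ring with two double bonds, and dinitrogen, made of N9 and N6.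

The bond changes, told once for both members: C3-N9 and N6-C1 are gone on the right. C7-C5 drops to a single bond. C1-C7 rises to a double bond, and C3-C5 does too. N9-N6, double on the left, is triple on the right.

The one change between the members: the hydroxymethyl member carries a hydroxymethyl group at the position where the formyl member carries a formyl group. On both sides of each reaction, that group sits on the unlabelled ring carbon bonded to C1, next to an atom whose bonds change.

What is compared throughout is the electronic reaction energy at B3LYP-D3(BJ)/def2-SVP; a difference of 1.0 kcal/mol or less is too close to call; above that, the lower reaction energy is the more negative or less positive one; one definition serves both members: right-hand side less left-hand side, taken between the separate, relaxed molecules of the two sides; structures are not part of the comparison: reactants and products are the gas-phase ones in both media.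

The hydroxymethyl member has a reaction energy of -33.4 kcal/mol in the gas phase, the formyl member one of -34.5 kcal/mol: the formyl member is lower in reaction energy by 1.1 kcal/mol.

Taken in a conductor-like polarizable continuum model of acetonitrile, the reaction energy is -30.4 kcal/mol in the hydroxymethyl member's case and -31.5 kcal/mol in the formyl member's: the formyl member is lower in reaction energy by 1.1 kcal/mol.

On paper, the formyl member's reaction forwards and the hydroxymethyl member's backwards add up to an exchange, whose energy is the formyl member's reaction energy less the hydroxymethyl member's.

The shifts from the gas phase to the conductor-like model of acetonitrile are +3.0 kcal/mol (the hydroxymethyl member) and +3.0 kcal/mol (the formyl member): the difference stays at -1.1 kcal/mol, the same to the tenth.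

In this class, where 416 pairs of 385 reactions are counted, a reaction energy shifts by 2.4 kcal/mol in the median, a difference by 0.3 kcal/mol (sizes only); eight in ten differences change by 0.7 kcal/mol at most; ranking is possible in the gas phase for 191 pairs: in the conductor-like model of acetonitrile the ranking comes out the same in 157, opposite in none, too close to call in 34; this pair is one of the pairs counted for the class.

If a further pair from the class is to be judged, take the difference in the conductor-like model of acetonitrile to be its value in the gas phase: within 0.7 kcal/mol of that value eight times out of ten; in 157 of the 191 ranked pairs the lower member stays the same; a difference changes by 0.3 kcal/mol in the median, a reaction energy on its own shifts by 2.4 kcal/mol: at least twice as much; what is measured is the change of medium, not the error of the continuum model.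

In this pair the difference is the same to the tenth at both settings, within the rule's 0.7 kcal/mol; and the formyl member keeps the lower reaction energy from the gas phase to the conductor-like model of acetonitrile.

How often such an estimate holds was counted on some computed cases of the class; for further cases it may hold less often.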